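In `C1CC[Se:6]C1.FC(F)(F)[C:2](=[O:8])[O:3][OH:5]>>C1CC[Se:6](=[O:5])C1.FC(F)(F)[C:2]([OH:8])=[O:3]`, Se6 bears two methylene groups, O5 bears H5 and is bonded to O3, and O3 stands on the carbonyl carbon C2, whose other neighbours are O8 and the carbon of a trifluoromethyl group. As drawn, from left to right, this step is an oxidation of a selenide to the selenoxide by a peracid. On the left, the selenide `C1CC[Se:6]C1` is a saturated ring of five atoms, four carbons and one selenium. The peracid `[O:8]=[C:2]([O:3][OH:5])C(F)(F)F` carries the trifluoromethyl group on its carbonyl carbon and ends in a peroxy hydrogen. On the right stand the selenoxide `[O:5]=[Se:6]1CCCC1`, with a double bond from selenium to oxygen in that ring, and the carboxylic acid `[O:3]=[C:2]([OH:8])C(F)(F)F`, whose carbonyl carbon carries the trifluoromethyl group. Two bonds are new on the product side: Se6-O5, drawn double, and H5-O8. Two are gone: O5-H5 and O5-O3. O5 passes from O3 to Se6, and H5 passes from O5 to O8. At C2, C2-O8 drops to a single bond and O3-C2 rises to a double bond. In the acid, O8 carries the former H5 and O3 carries no hydrogen. Electronic energies in the gas phase are used throughout; by reaction energy is meant the difference between the separate, relaxed molecules of the two sides; one set of geometries, optimised at B3LYP-D3(BJ)/def2-SVP, serves both levels. At B3LYP-D3(BJ)/def2-SVP this step's reaction energy is -27.7 kcal/mol; at B3LYP-D3(BJ)/def2-TZVP it is -35.2 kcal/mol: a shift of -7.5 kcal/mol. Among the 47 steps counted for this class, shifts run from -7.6 kcal/mol to -5.8 kcal/mol in eight cases of ten, with a median of -7.0 kcal/mol; among those counted, this step lies inside that span. As to a further step of the class, its reaction energy at B3LYP-D3(BJ)/def2-SVP less 7.0 kcal/mol stands for the one at B3LYP-D3(BJ)/def2-TZVP; 1.2 kcal/mol is the margin, as far as that span reaches from the median; that margin is on the change of level alone. For this step the rule yields -27.7 kcal/mol less 7.0 kcal/mol, that is -34.7 kcal/mol; at B3LYP-D3(BJ)/def2-TZVP the calculation gives -35.2 kcal/mol, 0.5 kcal/mol away, inside the margin; if the 7.0 kcal/mol is left out, the gap comes to 7.5 kcal/mol.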